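The forecaster reasoned that this is a cycloaddition in which a nitrogen-oxygen double bond meets a four-carbon diene. That was its first thought on seeing the two structures, and we can retrace the rest of it at the board before we look at any number.

Let us draw what is given. One molecule is a butadiene chain with a thiophene ring at one end, `c1csc(/[CH:3]=[CH:8]/[CH:6]=[CH2:5])c1`, and the other is `C[N:1]=[O:2]`, a methyl group on a nitrogen that is doubly bonded to oxygen. In the product, `C[N:1]1[C@@H:3](c2cccs2)[CH:8]=[CH:6][CH2:5][O:2]1`, nitrogen is joined to the carbon that bears the thiophene ring, and oxygen is joined to the methylene end of the chain. The C3-N1 bond forms and the C5-O2 bond forms. C8-C6 rises to a double bond, while C3-C8 drops to a single bond, C6-C5 drops to a single bond and N1-O2 drops to a single bond. The reacting atoms make up a ring of six, and the approach is endo.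

Now the lengths, as the forecaster pictured them. The forecaster thought of the thiophene ring as a conjugating group that polarizes the forming bonds. It reasoned that the carbon next to that ring could best carry partial positive character while the nitroso partner draws electron density. The forecaster concluded that the bond from this carbon to nitrogen should be the longer of the two at the saddle point, and that the bond from the unsubstituted terminus to oxygen should be the tighter one.

Then the height and the position. The forecaster argued that the low-lying empty orbital of the nitroso compound would interact strongly with the diene, and that the thiophene ring would strengthen this. It reasoned that two sigma bonds would replace a weak nitrogen-oxygen pi bond and one carbon-carbon pi bond, so that much energy should be released. From that the forecaster inferred that the saddle point should come early on the path.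

We turn to the calculation, and we need names for the two molecules: partner A is `[CH2:5]=[CH:6]/[CH:8]=[CH:3]/c1cccs1`, which bears C3, C5, C6 and C8, and partner B is `C[N:1]=[O:2]`, which bears N1 and O2. We begin with geometry at the carbon that carries the thiophene ring, where the optimised saddle point has a C3-N1 distance of 1.86 Å at the transition state. The forecast of 2.35 Å for C3-N1 came out 0.49 Å too long. At the other end of the chain we find a C5-O2 distance of 2.49 Å. For this second contact, the forecast of 2.05 Å for C5-O2 came out 0.44 Å too short. For scale, the finished ring shows a C3-N1 distance of 1.48 Å at the product end of the path and a C5-O2 distance of 1.42 Å.

How far have the bonds themselves come? A word on definitions: charges are IAO charges and bond orders are Wiberg bond orders in the IAO basis, at B3LYP-D3(BJ)/def2-SVP. On that footing, the bond order of C3-N1 at the transition state, 0.49, is larger than that of C5-O2, 0.19. Within the chain we read C3-C8 with a bond order of 1.28 at the transition state and C6-C5 with a bond order of 1.64, and in the middle C8-C6 with a bond order of 1.32. The nitroso unit keeps N1-O2 with a bond order of 1.55. As for the course of the whole event, the path runs in two stages through a single transition state, with no minimum between them. Averaging over the new bonds, the two forming bonds have made 34% of their change in bond order on average at the transition state. On where the saddle point lies: the blind forecast that the transition state would be early holds: this is an early transition state.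

What passes between the two molecules? In the computed orbitals, the gap from the HOMO of partner B to the LUMO of partner A at B3LYP-D3(BJ)/def2-SVP, 4.4 eV, is larger than the gap from the HOMO of partner A to the LUMO of partner B at B3LYP-D3(BJ)/def2-SVP, 3.3 eV. Alongside this, partner A has given up 0.10 e of charge at the transition state.

That leaves the energies, and here the convention must be fixed: energies are given in electronic energy at ωB97M-V/def2-TZVP//B3LYP-D3(BJ)/def2-SVP in the gas phase, unless something else is named, and a barrier is counted from the separated molecules. At the geometry level the climb can be taken apart: the 14.9 kcal/mol of electronic energy to distort partner A, the 2.3 kcal/mol of electronic energy to distort partner B and the electronic interaction energy of -11.0 kcal/mol between them add up to the barrier of 6.2 kcal/mol in electronic energy above the separated molecules at B3LYP-D3(BJ)/def2-SVP in the gas phase. Beyond the saddle point the path ends at the oxazine ring, with a -32.6 kcal/mol reaction energy in electronic energy between the separate, relaxed molecules of the two sides at ωB97M-V/def2-TZVP//B3LYP-D3(BJ)/def2-SVP in the gas phase. With the better energies on the same geometry we arrive at a barrier of 14.6 kcal/mol in electronic energy above the separated molecules at ωB97M-V/def2-TZVP//B3LYP-D3(BJ)/def2-SVP in the gas phase. The blind forecast of 14.0 kcal/mol for the barrier in electronic energy above the separated molecules at ωB97M-V/def2-TZVP//B3LYP-D3(BJ)/def2-SVP in the gas phase came out 0.6 kcal/mol too low, which counts as a hit.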